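`C[C@@]1(C(F)(F)F)C[C@:9]2(C)[N:4]=[N:3][C@H:1]1[N:8]=[N:2]2`

C9 carries a methyl group and is joined to a ring methylene. C1 carries a hydrogen, and its neighbour is the quaternary carbon with a methyl and a trifluoromethyl group. Three bridges link C9 and C1: one runs through N4 and N3, one through N2 and N8, and one through the methylene and the quaternary carbon. Drawn in full, the reactant is `C[C@@]1(C(F)(F)F)C[C@:9]2(C)[N:4]=[N:3][C@H:1]1[N:8]=[N:2]2`.

Which bonds must change? C9-N2 and N8-C1 break, and the atoms N8 and N2 leave as dinitrogen. C9-N4 rises to a double bond, C1-N3 rises to a double bond, and N3-N4 drops to a single bond. The products are `CC1=NN=C[C@](C)(C(F)(F)F)C1` and `N#N`.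

What should the step cost, and what should it release? The forecaster expected both carbon-nitrogen bonds to lengthen together in one concerted extrusion. It reasoned that the emerging triple bond in the departing fragment should lower the cost. It also reasoned that cyclic delocalization should help the transition state. A low barrier would result. The forecaster judged the two breaking bonds to be weak. It expected them to be traded for a conjugated pair of imine bonds and the strong triple bond of dinitrogen, so the step should release a great deal of energy.

How high is the barrier, then? Barriers are counted from the reactant at its lowest located minimum; unless something else is named they are given in electronic energy, in the gas phase, at ωB97M-V/def2-TZVP//B3LYP-D3(BJ)/def2-SVP. The calculation arrives at a barrier in electronic energy above the reactant at its lowest located minimum at ωB97M-V/def2-TZVP//B3LYP-D3(BJ)/def2-SVP in the gas phase that comes to 11.9 kcal/mol. The blind forecast of 12.0 kcal/mol for the barrier in electronic energy above the reactant at its lowest located minimum at ωB97M-V/def2-TZVP//B3LYP-D3(BJ)/def2-SVP in the gas phase lies 0.1 kcal/mol over the calculated value and counts as a hit.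

And what does the whole step release? The two sides are separated by a reaction energy of -38.4 kcal/mol in electronic energy between the separate, relaxed molecules of the two sides at ωB97M-V/def2-TZVP//B3LYP-D3(BJ)/def2-SVP in the gas phase. On the energy of the whole step, the blind forecast of -48.0 kcal/mol for the reaction energy in electronic energy between the separate, relaxed molecules of the two sides at ωB97M-V/def2-TZVP//B3LYP-D3(BJ)/def2-SVP in the gas phase lies 9.6 kcal/mol under the calculated value.

From where is the climb counted? The path also has a starting point of its own. Seen from there, the saddle point stands at a barrier in electronic energy above the minimum at the reactant end of the path at ωB97M-V/def2-TZVP//B3LYP-D3(BJ)/def2-SVP in the gas phase that comes to 11.9 kcal/mol.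

What do other levels of theory make of the same saddle point? With the saddle point and the minima on both sides kept as optimised at B3LYP-D3(BJ)/def2-SVP, the barrier in electronic energy above the reactant at its lowest located minimum in the gas phase comes to 9.3 kcal/mol at B3LYP-D3(BJ)/def2-SVP, 10.8 kcal/mol at M06-2X/6-311+G(d,p), 10.6 kcal/mol at M06-2X/def2-TZVP, 12.6 kcal/mol at PBE0-D3(BJ)/def2-SVP and 11.9 kcal/mol at ωB97M-V/def2-TZVP.

How far does each of these stand from the level that made the geometries? Set against B3LYP-D3(BJ)/def2-SVP, M06-2X/6-311+G(d,p)//B3LYP-D3(BJ)/def2-SVP raises the barrier, counted from the reactant at its lowest located minimum, by 1.5 kcal/mol, both in electronic energy in the gas phase. Next in line, set against B3LYP-D3(BJ)/def2-SVP, M06-2X/def2-TZVP//B3LYP-D3(BJ)/def2-SVP raises the barrier, counted from the reactant at its lowest located minimum, by 1.4 kcal/mol, both in electronic energy in the gas phase. The remaining comparison is this one: set against B3LYP-D3(BJ)/def2-SVP, PBE0-D3(BJ)/def2-SVP//B3LYP-D3(BJ)/def2-SVP raises the barrier, counted from the reactant at its lowest located minimum, by 3.4 kcal/mol, both in electronic energy in the gas phase.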